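Here is today's step on the board, and I want you to read it with me: `COc1cccc(/[N:4]=[CH:3]/[CH:2]=[CH:6]\[O:7][C:5](C)=O)c1>>COc1cccc([N:4](/[CH:3]=[CH:2]\[CH:6]=[O:7])[C:5](C)=O)c1`. What comes to mind on seeing these two structures? The forecaster pictured C5 walking from O7 to N4 along a conjugated chain. It reasoned that C5 would pass through a tetrahedral-like arrangement with partial bonds to both heteroatoms at once.

The step drawn here, read from left to right, is a 1,5-shift of an acyl group from oxygen to nitrogen.

Now check the drawings yourself. On the left, N4 is double-bonded to C3, C2 is double-bonded to C6, and O7 holds the acetyl carbon C5. On the right, N4 holds C5, C3 is double-bonded to C2, and C6 is double-bonded to O7. The methoxy-bearing ring stays on N4 on both sides. So N4-C5 forms and O7-C5 breaks, while C3-C2 and C6-O7 each rise to a double bond, and N4-C3 and C2-C6 each drop to a single bond.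

How far should the two bonds at C5 stretch at the saddle point? The forecaster expected N4-C5 and O7-C5 to be stretched to a similar extent, each well beyond its equilibrium value. It reasoned that O7-C5 would stay somewhat shorter because oxygen should hold the acyl carbon tightly until nitrogen has committed.

Where should the transition state sit on the path? The forecaster argued that the amide in the product would make the step clearly downhill, and that this would pull the transition state earlier. It reasoned that the cost of pyramidalizing C5 and disturbing the chain would keep it near the middle. It concluded that the transition state would be central.

And the barrier? The forecaster reasoned that the gas phase would give no polar help to the charge separation building on O7 and N4. It expected a barrier that would stay below that of an uncatalysed acyl shift between two molecules.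

Turn now to the calculation. The saddle point it locates carries a single imaginary frequency of 321i cm-1. In that mode, N4-C5 makes up 69% of the stretching of the two forming and breaking bonds in the imaginary mode, and O7-C5 makes up 31% of the stretching of the two forming and breaking bonds in the imaginary mode.

Take the carbon-oxygen bond that breaks. The reactant has an O7-C5 distance of 1.39 Å at the reactant end of the path, and the computed saddle point has an O7-C5 distance of 1.59 Å at the transition state. The forecast of 1.90 Å for O7-C5 came out 0.31 Å too long.

Now the bond to nitrogen. The product has an N4-C5 distance of 1.44 Å at the product end of the path, and the saddle point carries an N4-C5 distance of 1.85 Å at the transition state. The forecast of 2.05 Å for N4-C5 came out 0.20 Å too long.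

How far have the bonds come by that point? Charges are IAO charges and bond orders are Wiberg bond orders in the IAO basis, at B3LYP-D3(BJ)/def2-SVP. The optimised structure shows an N4-C5 bond order of 0.47 at the transition state and an O7-C5 bond order of 0.64. Along the chain you find a C3-C2 bond order of 1.26, a C2-C6 bond order of 1.52 and an N4-C3 bond order of 1.60, and at the far end a C6-O7 bond order of 1.29. N4-C5 has made 47% of its change in bond order, and O7-C5 has made 35% of its change in bond order. On average the two forming and breaking bonds stand at 41% of their change in bond order. The blind forecast that the transition state would be central holds: the transition state is central.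

What about the energies? The level is ωB97X-D/def2-TZVP//B3LYP-D3(BJ)/def2-SVP in the gas phase and the energies are given in electronic energy, unless something else is named; a barrier is counted from the minimum at the reactant end of the path. For the balance of the whole step, the calculation gives a reaction energy of -4.2 kcal/mol in electronic energy between the minima at the two ends of the path at ωB97X-D/def2-TZVP//B3LYP-D3(BJ)/def2-SVP in the gas phase. And how high is the climb? With the saddle point and the minima on both sides kept as optimised at B3LYP-D3(BJ)/def2-SVP, the barrier in electronic energy above the minimum at the reactant end of the path in the gas phase comes to 8.3 kcal/mol at B3LYP-D3(BJ)/def2-SVP, 8.6 kcal/mol at B3LYP-D3(BJ)/6-31G(d), 6.9 kcal/mol at PBE0-D3(BJ)/def2-SVP, 10.6 kcal/mol at ωB97M-V/def2-TZVP and 10.9 kcal/mol at ωB97X-D/def2-TZVP. The blind forecast of 27.0 kcal/mol for the barrier in electronic energy above the minimum at the reactant end of the path at ωB97X-D/def2-TZVP//B3LYP-D3(BJ)/def2-SVP in the gas phase came out 16.1 kcal/mol too high.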